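`CCC[C:1]([CH:2]=[O:4])=[C:9](C)[CH3:5]`

C1 carries a propyl group and the formyl carbon C2, whose oxygen is O4. C1 is double-bonded to C9, and C9 carries two methyl groups; one of them is C5, which holds H5. The step as drawn: `CCC[C:1]([CH:2]=[O:4])=[C:9](C)[CH3:5]>>CCC/[C:1](=[CH:2]/[OH:4])[C:9](C)=[CH2:5]`.

The step drawn here, read from left to right, is a [1,5] sigmatropic shift of hydrogen from a methyl group, cis to the carbonyl group, to the oxygen of an enone or enal, giving a dienol.

On the hydrogen's side, H5-C5 breaks and H5-O4 forms. The chain from C5 to O4 changes as well: C5-C9 rises to a double bond, C9-C1 drops to a single bond, C1-C2 rises to a double bond, and C2-O4 drops to a single bond. In the product, O4 bears the former H5 as a hydroxyl group on C2, and C5 is a methylene end on C9.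

Measured from the reactant at its lowest located minimum, the two barriers share one level, B3LYP-D3(BJ)/def2-SVP in the gas phase, which also gave geometries and harmonic frequencies; in this class one molecule passes through the saddle point. Zero-point energy is what a molecule's vibrations keep at absolute zero; a barrier takes in its change from starting point to saddle point. The correction of -2.5 kcal/mol carries this step's electronic barrier, 26.7 kcal/mol, to the barrier with zero-point energy, 24.2 kcal/mol. Among 225 steps of this class the correction runs from -2.8 kcal/mol to -2.5 kcal/mol in four cases of five, with -2.6 kcal/mol as its median; the step told here lies at the upper end of that range. For a further step of the class: its electronic barrier less 2.6 kcal/mol, margin 0.2 kcal/mol: enough in at least four of five counted steps. On this step the rule predicts 24.1 kcal/mol, the calculation finds 24.2 kcal/mol, 0.1 kcal/mol away, inside the margin.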